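`CC(=O)c1cccc([C:8]#[N+:9][S-:5])c1.Br[C:6]#[CH:2]`

I have to make C8-C6 and S5-C2, and the reaction as drawn is `CC(=O)c1cccc([C:8]#[N+:9][S-:5])c1.Br[C:6]#[CH:2]>>CC(=O)c1cccc(-[c:8]2[n:9][s:5][cH:2][c:6]2Br)c1`. Those two are the new bonds. The step drawn here, read from left to right, is a 1,3-dipolar cycloaddition of a nitrile sulfide to an alkyne.

I start with the left partner. C8 is bonded to a benzene ring, and that ring also carries an acetyl group, meta to C8. C8 is joined to N9 by a triple bond. N9 carries a formal plus charge and is joined to S5. S5 carries a formal minus charge. So C8, N9 and S5 make a chain of three atoms, with C8 and S5 at its ends.

Now the right partner. C6 and C2 are joined by a triple bond. C6 holds the bromine. C2 holds the hydrogen.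

I pair the ends. C8 meets C6. S5 meets C2. The chain and the alkyne are joined at both ends, so a ring closes. The product as drawn holds a new five-membered ring, with sulfur and nitrogen as neighbours. The bromine stays on C6, next to C8, and the benzene ring stays on C8. In that new ring, C8-N9 and C6-C2 are no longer drawn triple. The acetyl group is drawn alike on both sides.

Two things are open for me: how high the barrier stands and where the transition state lies. I fix my terms now. Here, energies are given in electronic energy at B3LYP-D3(BJ)/def2-SVP in the gas phase, unless something else is named, and a barrier is counted from the complex of the two partners. Likewise, the bond orders are of Wiberg's kind, in the IAO basis.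

How high is the barrier? The calculation finds a barrier in electronic energy above the complex of the two partners at B3LYP-D3(BJ)/def2-SVP in the gas phase that comes to 15.4 kcal/mol, and right beside it stands a barrier in electronic energy above the complex of the two partners at ωB97M-V/def2-TZVP//B3LYP-D3(BJ)/def2-SVP in the gas phase that comes to 17.5 kcal/mol.

Where does the transition state lie? The transition state lies at 23% of the stretch of the path in which the bonds change. Judged by how far the bond changes have come, the transition state is early. Along the path the bonds change in one stage.

Good. On to the path. My eye goes to the two distances C8-C6 and S5-C2. 24% into the stretch of the path in which the bonds change, the electronic energy at B3LYP-D3(BJ)/def2-SVP in the gas phase stands at 15.3 kcal/mol above the complex of the two partners; C8-C6 is 2.39 Å long (bond order 0.21), S5-C2 is 2.66 Å long (0.26).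

Now I turn to C8 and S5 again, the two ends of the old chain, and to their partners C6 and C2. 96% into that stretch the energy stands at -60.9 kcal/mol; C8-C6 is 1.48 Å long (bond order 1.15), S5-C2 is 1.90 Å long (1.10).

At 96% of that stretch the path is not yet at its end: the energy there lies 14.9 kcal/mol above the minimum at the product end of the path. The calculation gives a reaction energy of -75.8 kcal/mol in electronic energy between the minima at the two ends of the path at B3LYP-D3(BJ)/def2-SVP in the gas phase. B3LYP-D3(BJ)/def2-SVP puts this step's reaction energy too high: on the same geometries ωB97M-V/def2-TZVP gives -84.5 kcal/mol.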